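`C[C:9]1=[C:6](C=O)[C@@:11]2(C(F)(F)F)[C:2](=O)[O:7][C@@H:10]1[CH:4]=[CH:3]2`

Let's start with what has to go. Two bonds must break, C11-C2 and C10-O7. Both belong to the lactone bridge of the bicyclic reactant `C[C:9]1=[C:6](C=O)[C@:11]2(C(F)(F)F)[CH:3]=[CH:4][C@H:10]1[O:7][C:2]2=O`: C2 carries the carbonyl oxygen, O7 links C2 to C10, and C11 carries the trifluoromethyl group. What leaves? Carbon dioxide, `O=[C:2]=[O:7]`. O7-C2 rises to a double bond. And what stays? The six-membered carbon ring C11, C6, C9, C10, C4, C3, which ends as the benzene ring of `C[c:9]1[cH:10][cH:4][cH:3][c:11](C(F)(F)F)[c:6]1C=O`, with the aldehyde group on C6 and the methyl group on C9.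

In the calculation, the saddle point of this step and the minima on both sides were optimised at B3LYP-D3(BJ)/def2-SVP in the gas phase. Every other level you will meet here is a single point on those structures. What is open? How far does the barrier of this one step differ from level to level, and how far does the reaction energy?

For what comes next, unless something else is named, an energy here is an electronic energy at B3LYP-D3(BJ)/def2-SVP in the gas phase, and a barrier is counted from the reactant at its lowest located minimum.

What does the dispersion term do to the barrier? At B3LYP-D3(BJ)/def2-SVP, in electronic energy, the D3(BJ) dispersion term moves the barrier, counted from the reactant at its lowest located minimum, by 0.3 kcal/mol, which counts as about the same. Now try another basis set: what does B3LYP-D3(BJ)/6-31G(d) do? Set against B3LYP-D3(BJ)/def2-SVP, B3LYP-D3(BJ)/6-31G(d)//B3LYP-D3(BJ)/def2-SVP moves the barrier, counted from the reactant at its lowest located minimum, by 0.8 kcal/mol, which counts as about the same, both in electronic energy in the gas phase. Next, a different functional: what happens at M06-2X/6-31G(d)? Set against B3LYP-D3(BJ)/def2-SVP, M06-2X/6-31G(d)//B3LYP-D3(BJ)/def2-SVP raises the barrier, counted from the reactant at its lowest located minimum, by 5.7 kcal/mol, both in electronic energy in the gas phase. And at M06-2X/def2-TZVP? Set against B3LYP-D3(BJ)/def2-SVP, M06-2X/def2-TZVP//B3LYP-D3(BJ)/def2-SVP raises the barrier, counted from the reactant at its lowest located minimum, by 5.0 kcal/mol, both in electronic energy in the gas phase. One more for you, PBE0-D3(BJ)/def2-TZVP: set against B3LYP-D3(BJ)/def2-SVP, PBE0-D3(BJ)/def2-TZVP//B3LYP-D3(BJ)/def2-SVP raises the barrier, counted from the reactant at its lowest located minimum, by 2.7 kcal/mol, both in electronic energy in the gas phase.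

Now the barriers themselves, in that order of levels, starting from the level of the geometry: keeping the structures of the saddle point and of the minima on both sides as B3LYP-D3(BJ)/def2-SVP gave them, the barrier in electronic energy above the reactant at its lowest located minimum in the gas phase is 17.2 kcal/mol at B3LYP-D3(BJ)/def2-SVP, 17.5 kcal/mol at B3LYP/def2-SVP, 16.5 kcal/mol at B3LYP-D3(BJ)/6-31G(d), 22.9 kcal/mol at M06-2X/6-31G(d), 22.2 kcal/mol at M06-2X/def2-TZVP and 19.9 kcal/mol at PBE0-D3(BJ)/def2-TZVP.

And the reaction energy of the step, with carbon dioxide counted as a separate molecule? The level of the geometry gives a reaction energy of -46.3 kcal/mol in electronic energy between the separate, relaxed molecules of the two sides at B3LYP-D3(BJ)/def2-SVP in the gas phase. Beside it stands a reaction energy of -52.7 kcal/mol in electronic energy between the separate, relaxed molecules of the two sides at B3LYP/def2-SVP//B3LYP-D3(BJ)/def2-SVP in the gas phase. Then comes a reaction energy of -45.4 kcal/mol in electronic energy between the separate, relaxed molecules of the two sides at B3LYP-D3(BJ)/6-31G(d)//B3LYP-D3(BJ)/def2-SVP in the gas phase. Next you have a reaction energy of -40.3 kcal/mol in electronic energy between the separate, relaxed molecules of the two sides at M06-2X/6-31G(d)//B3LYP-D3(BJ)/def2-SVP in the gas phase. After that you meet a reaction energy of -46.4 kcal/mol in electronic energy between the separate, relaxed molecules of the two sides at M06-2X/def2-TZVP//B3LYP-D3(BJ)/def2-SVP in the gas phase. The round closes with a reaction energy of -44.3 kcal/mol in electronic energy between the separate, relaxed molecules of the two sides at PBE0-D3(BJ)/def2-TZVP//B3LYP-D3(BJ)/def2-SVP in the gas phase.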